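`CC(=O)[N-:6][N+:4](C)=[CH2:5].OC[C:8]#[CH:7]`

C5-C7, N6-C8, C5-N4 and C7-C8 are the four bonds to keep an eye on in `CC(=O)[N-:6][N+:4](C)=[CH2:5].OC[C:8]#[CH:7]>>CC(=O)[N:6]1[N:4](C)[CH2:5][CH:7]=[C:8]1CO`. The step drawn here, read from left to right, is a 1,3-dipolar cycloaddition of an azomethine imine to an alkyne.

The azomethine imine is `CC(=O)[N-:6][N+:4](C)=[CH2:5]`. Its reacting stretch is three atoms long: N6, N4 and C5 in a row. N6 carries the formal negative charge and an acetyl group, and it has no hydrogen. N4 carries the formal positive charge and a methyl group, and it is double-bonded to C5. C5 is a methylene end, with two hydrogens on it and nothing else. The alkyne is `OC[C:8]#[CH:7]`, propargyl alcohol. C7 is the terminal carbon, with one hydrogen. C8 is the internal carbon and carries the hydroxymethyl group.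

Now the pairing, as drawn. The methylene end C5 joins the terminal carbon C7, and C5-C7 is a new bond. The acetylated nitrogen N6 joins the substituted carbon C8, and N6-C8 is a new bond. Those are the two bonds that form. No bond breaks outright in the drawing. C5-N4 drops to a single bond, and C7-C8 drops to a double bond. The bond between the two nitrogens is single on both sides of the arrow, and the acetyl, methyl and hydroxymethyl groups come through untouched.

Note for later: the product `CC(=O)[N:6]1[C:8](CO)=[CH:7][CH2:5][N:4]1C` is a neutral five-membered ring with its two nitrogens adjacent. N6 bears the acetyl group, N4 the methyl group, C5 two hydrogens, C7 one hydrogen and C8 the hydroxymethyl group, with the ring's carbon-carbon double bond now between C7 and C8.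

Counted from the separated molecules; in this class two molecules meet at the saddle point; all at B3LYP-D3(BJ)/def2-SVP in the gas phase, the geometries and harmonic frequencies too. Vibrations keep half a quantum each even at absolute zero: the zero-point energy; its change on the way to the saddle point goes into the barrier. The barrier goes from 3.0 kcal/mol in electronic energy to 4.4 kcal/mol with zero-point energy: by +1.4 kcal/mol. In the 54 reactions counted for this class the median correction is +1.0 kcal/mol, four in five from +0.7 kcal/mol to +1.2 kcal/mol. What to try on a further reaction of the class: add 1.0 kcal/mol, allow a margin of 0.3 kcal/mol; at least four cases in five stayed inside that. For this reaction the sum is 4.0 kcal/mol, the computed barrier 4.4 kcal/mol: a gap of 0.4 kcal/mol, outside the margin.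

How often such an estimate holds was counted on some computed cases of the class; for further cases it may hold less often.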